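`COCCC[S@H+:7][Si-:1](C)C`

I begin with the bonds: Si1-H7 has to form and S7-H7 has to break, and I write the step down as `COCCC[S@H+:7][Si-:1](C)C>>COCCC[S:7][SiH:1](C)C`. The step drawn here, read from left to right, is a shift of a hydrogen from sulfur to silicon in the Lewis adduct of a silylene with a single thiol molecule, the second half of the insertion into the S-H bond, computed in the gas phase.

Now the neighbours. S7 carries H7 and the methoxypropyl chain. Si1 carries two methyl groups. S7 and Si1 are joined in the drawing, with a formal plus on S7 and a formal minus on Si1. In the product both formal charges are gone. H7 travels between two atoms that stay bonded to each other.

So I have questions. How long are the two reacting bonds at the saddle point? How far has each come? Where does charge move? How high is the climb, and where does the step end?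

I take the geometry. The reactant has an S7-H7 distance of 1.35 Å at the reactant end of the path. The saddle point has lengths of 1.67 Å for Si1-H7 and 1.64 Å for S7-H7 at the transition state. The product has an Si1-H7 distance of 1.49 Å at the product end of the path.

Next I need a measure of progress. Bond orders are Wiberg bond orders in the IAO basis and charges are IAO charges, at B3LYP-D3(BJ)/def2-SVP. At the saddle point I find a bond order of 0.53 for Si1-H7 at the transition state and a bond order of 0.42 for S7-H7. Si1-H7 has made 60% of its change in bond order, and S7-H7 has made 59% of its change in bond order. At the transition state, Si1-H7 and S7-H7 are about equally far along. The saddle point is central, and along the path the bonds change in one stage.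

What about Si1-S7, drawn single on both sides? I read a bond order of 0.67 for Si1-S7 at the transition state.

Now the charge on the three atoms involved. The reactant has Si1 with a charge of 0.28 e at the reactant end of the path, S7 with a charge of 0.15 e and H7 with a charge of 0.09 e. The saddle point has Si1 with a charge of 0.53 e at the transition state, S7 with a charge of -0.11 e and H7 with a charge of 0.04 e.

That leaves the energy. Here the level is ωB97M-V/def2-TZVP//B3LYP-D3(BJ)/def2-SVP in the gas phase, energies are told in electronic energy and a barrier is measured from the reactant at its lowest located minimum, save where something else is named. The calculation gives a 13.6 kcal/mol barrier in electronic energy above the reactant at its lowest located minimum at ωB97M-V/def2-TZVP//B3LYP-D3(BJ)/def2-SVP in the gas phase. The step ends with a -56.0 kcal/mol reaction energy in electronic energy between the reactant and the product, each at its lowest located minimum at ωB97M-V/def2-TZVP//B3LYP-D3(BJ)/def2-SVP in the gas phase.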